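A: One bond forms and one breaks in `CS[C:8]([O:1][C:5](C)(C)[CH:6]=[CH2:3])=[S:4]>>CS[C:8](=[O:1])[S:4][CH2:3][CH:6]=[C:5](C)C`: S4-C3 forms and O1-C5 breaks.

B: Where do those two bonds sit in the reactant?

A: O1 links C8 to C5. C5 carries two methyl groups and is bonded to C6, and C6 is double-bonded to C3, the terminal methylene carbon. C8 is double-bonded to S4 and also carries the methylthio group.

B: What has to happen to the bonds lying between the two that change?

A: C8-O1 rises to a double bond and S4-C8 drops to a single bond. On the carbon chain, C5-C6 rises to a double bond and C6-C3 drops to a single bond. In the product, S4 is bonded to C3, and the carbon bearing the two methyl groups is double-bonded to C6.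

B: What do we call this step?

A: The step drawn here, read from left to right, is a concerted [3,3] rearrangement of an O-allylic thiono compound to the S-allylic thiolo compound.

B: Which atoms take part at the saddle point?

A: O1, C5, C6, C3, S4 and C8. These reacting atoms form a ring of six atoms, and its shape is a boat: they lie roughly as in the boat form of cyclohexane, not as in its chair form.

B: Then the open questions. How high is the barrier? From which point is it counted? How far does it move from one level of theory to another? And where does the step lead?

A: Let us fix the convention: the level is ωB97M-V/def2-TZVP//B3LYP-D3(BJ)/def2-SVP in the gas phase and the energies are given in electronic energy, unless something else is named; a barrier is counted from the reactant at its lowest located minimum.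

B: How high, then?

A: This step has a barrier of 22.9 kcal/mol in electronic energy above the reactant at its lowest located minimum at ωB97M-V/def2-TZVP//B3LYP-D3(BJ)/def2-SVP in the gas phase.

B: The left side holds one molecule, so the count starts from that molecule. What does the minimum at the reactant end of the path give as a starting point?

A: From that minimum, the path has a barrier of 22.9 kcal/mol in electronic energy above the minimum at the reactant end of the path at ωB97M-V/def2-TZVP//B3LYP-D3(BJ)/def2-SVP in the gas phase.

B: Now keep the geometries and change the level. What comes out?

A: With the saddle point and the minima on both sides kept as optimised at B3LYP-D3(BJ)/def2-SVP, the barrier in electronic energy above the reactant at its lowest located minimum in the gas phase comes to 17.1 kcal/mol at B3LYP-D3(BJ)/def2-SVP, 16.0 kcal/mol at B3LYP-D3(BJ)/6-31G(d), 24.7 kcal/mol at M06-2X/def2-TZVP, 19.3 kcal/mol at PBE0-D3(BJ)/def2-TZVP and 22.9 kcal/mol at ωB97M-V/def2-TZVP.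

B: And how large is each shift against the level of the geometry itself?

A: Set against B3LYP-D3(BJ)/def2-SVP, M06-2X/def2-TZVP//B3LYP-D3(BJ)/def2-SVP raises the barrier, counted from the reactant at its lowest located minimum, by 7.6 kcal/mol, both in electronic energy in the gas phase. Set against B3LYP-D3(BJ)/def2-SVP, PBE0-D3(BJ)/def2-TZVP//B3LYP-D3(BJ)/def2-SVP raises the barrier, counted from the reactant at its lowest located minimum, by 2.2 kcal/mol, both in electronic energy in the gas phase.

B: Where does the step lead?

A: The path has a -13.9 kcal/mol reaction energy in electronic energy between the minima at the two ends of the path at B3LYP-D3(BJ)/def2-SVP in the gas phase. The step ends with a -14.3 kcal/mol reaction energy in electronic energy between the minima at the two ends of the path at ωB97M-V/def2-TZVP//B3LYP-D3(BJ)/def2-SVP in the gas phase.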